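`CO[c:4]1[cH:7][cH:3]oc(=O)[cH:5]1.C[C:1]#[C:6]C(F)(F)F>>CO[C:4]1=[CH:7][C@H:3]2OC(=O)[C@@H:5]1[C:1](C)=[C:6]2C(F)(F)F`

`CO[c:4]1[cH:7][cH:3]oc(=O)[cH:5]1.C[C:1]#[C:6]Br>>CO[C:4]1=[CH:7][C@H:3]2OC(=O)[C@@H:5]1[C:1](C)=[C:6]2Br`

As drawn, from left to right, either reaction is a Diels-Alder reaction of a 2-pyrone with an alkyne.

One group separates the two reactions: the trifluoromethyl member carries a trifluoromethyl group on C6 of the alkyne, and the bromo member carries a bromine atom there. Everything else in the drawings is shared. The pyrone is a six-membered ring of five carbons and one oxygen, with a carbonyl carbon beside the ring oxygen and a methoxy group on C4. C3 is bonded to the ring oxygen and C5 to the carbonyl carbon, and these two atoms are the ends of the diene C5-C4-C7-C3. The alkyne is a short chain with C1 and C6 joined by the triple bond and a methyl group on C1.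

Two bonds form in each reaction: C5-C1 and C3-C6. No bond is drawn as breaking. Inside the pyrone ring, C5-C4 drops to a single bond, C7-C3 drops to a single bond, and C4-C7 rises to a double bond. C1-C6 drops from a triple to a double bond. The changed group therefore sits directly on a reacting atom, one that gains a bond.

Each product is a bridged bicycle with C3 and C5 as bridgeheads, each bearing one hydrogen. Three two-atom bridges link them: C7 and C4, C6 and C1, and the ring oxygen with the carbonyl carbon, which form a lactone.

Each structure is the one optimised at B3LYP-D3(BJ)/def2-SVP, whatever the level of its energy; the numbers compared are electronic energies in the gas phase; two barriers that lie 1.0 kcal/mol or less apart count as too close to call; the zero of both barriers is the separated molecules.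

For the trifluoromethyl member the barrier at B3LYP-D3(BJ)/def2-SVP is 18.8 kcal/mol, for the bromo member it is 22.1 kcal/mol; the trifluoromethyl member's is the lower by 3.3 kcal/mol.

At B3LYP-D3(BJ)/def2-TZVP the barrier is 22.9 kcal/mol for the trifluoromethyl member and 24.8 kcal/mol for the bromo member; between the two lies a gap of 1.9 kcal/mol, the trifluoromethyl member being the lower.

Set against B3LYP-D3(BJ)/def2-SVP, B3LYP-D3(BJ)/def2-TZVP moves the trifluoromethyl member's barrier by +4.1 kcal/mol and the bromo member's by +2.7 kcal/mol; the gap, the bromo member's barrier less the trifluoromethyl member's, goes from +3.3 kcal/mol to +1.9 kcal/mol: a move of 1.4 kcal/mol.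

Among 533 counted pairs that 315 reactions of the class form, a barrier's move has a median size of 3.7 kcal/mol, a gap's move one of 0.5 kcal/mol, and eight of ten gaps move by no more than 1.0 kcal/mol; counted over the 344 pairs whose gap is called at B3LYP-D3(BJ)/def2-SVP: the same order at B3LYP-D3(BJ)/def2-TZVP in 296, the other order in none, too close to call in 48; this pair is one of those counted.

If a further pair of this class is in question, what the gap is at B3LYP-D3(BJ)/def2-SVP serves as the estimate at B3LYP-D3(BJ)/def2-TZVP, and eight of ten stay within 1.0 kcal/mol of that; against a gap's 0.5 kcal/mol, a barrier's own median move is 3.7 kcal/mol: twice as much or more; what is counted is what the change of level does to a pair's gap, not the error of either level.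

Worked on this pair: a move of 1.4 kcal/mol, beyond the allowance of 1.0 kcal/mol; the order of the two holds, with the trifluoromethyl member the lower at B3LYP-D3(BJ)/def2-SVP as at B3LYP-D3(BJ)/def2-TZVP.

How often such an estimate holds was counted on some computed cases of the class; for further cases it may hold less often.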